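How far along its path does the saddle point of this step lie, and where does that place the step among others of its class?

Start at the reactant end of the path, before any bond has started to change: only the two drawn molecules are there. The step as drawn is `CC[CH:2]=[N+:6]=[N-:8].C[CH:5]=[S:1]>>CC[C@H:2]1[N:6]=[N:8][C@@H:5](C)[S:1]1`. As drawn, from left to right, this step is a 1,3-dipolar cycloaddition of a diazo compound to a thiocarbonyl group.

On the left stands the diazo compound, `CC[CH:2]=[N+:6]=[N-:8]`. Its three reacting atoms run in a chain, C2, N6, N8. C2 is doubly bonded to N6, N6 carries the formal positive charge, and N8, at the end of the chain, carries the formal negative charge. C2 bears one hydrogen and an ethyl group, which reaches C2 through its methylene carbon. N6 and N8 bear no substituent. The other molecule, `C[CH:5]=[S:1]`, is a thioaldehyde. Its C5 is doubly bonded to S1 and bears one hydrogen and a methyl group, and S1 is bonded to C5 alone. Beyond these two alkyl groups and the two hydrogens, the reacting atoms carry nothing.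

Two bonds form, and each joins one molecule to the other. C2-S1 is a new bond between the ethyl-bearing carbon of the diazo compound and the sulfur. N8-C5 is a new bond between the terminal nitrogen and the methyl-bearing carbon of the thioaldehyde. C2-N6 drops to a single bond, and S1-C5 drops to a single bond. Each of these two atom pairs stays joined in the product. N6 and N8 are drawn with a double bond between them in the reactant and again in the product.

The product is `CC[C@H:2]1[N:6]=[N:8][C@@H:5](C)[S:1]1`. Its ring runs through C2, N6, N8, C5 and S1 and closes back to C2. S1 is bonded to both ring carbons, and the two nitrogens lie side by side in the ring, N6 on C2 and N8 on C5. The ethyl group is still on C2 and the methyl group on C5, and each of these carbons keeps its hydrogen. Both carbons are stereocentres as drawn, and the product carries no formal charge.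

Energies are electronic, at B3LYP-D3(BJ)/def2-SVP in the gas phase, counted from the complex of the two partners; how far a bond has come means the share made of its change in Wiberg bond order between the path's two ends. This step's barrier is 3.9 kcal/mol and its reaction energy -28.3 kcal/mol. At the saddle point C2-S1 measures 2.51 Å (bond order 0.30) and N8-C5 measures 2.27 Å (bond order 0.30). On the mean the two forming bonds have come 27% of their way at the saddle point; the 49 steps of its class computed alike show a median of 31%, eight of ten between 27% and 37%: this step lies at the lower edge of that span, within a point of its end. Up to a reaction energy of -23.1 kcal/mol, their median, these steps make up the more downhill half, with saddle points at a median of 28%; the other half at 36%: in this class the bonds have come less far at the saddle points of the more downhill steps; this step is of the more downhill half. Its class beside two others computed alike, in the order of their median reaction energies; each gives that median and the median of how far the bonds have come at the saddle points: a gas-phase four-centre addition of a single alcohol molecule across the two carbons of a ketene, 30 steps: -38.7 kcal/mol, 46%; this step's class, 49 steps: -23.1 kcal/mol, 31%; a loss of dinitrogen from a 2,5-disubstituted tetrazole to a nitrile imine, 256 steps: +19.1 kcal/mol, 68%. On a next step of this step's class allow for 6 points to either side of the class's median: eight of ten or more of its steps lie within that; less far the more downhill that next step is. For steps of this kind the more reliable ωB97M-V/def2-TZVP puts the reaction energy about 8 kcal/mol lower than B3LYP-D3(BJ)/def2-SVP does, which would make it about -36 kcal/mol for this step. At ωB97M-V/def2-TZVP the median reaction energy for this step's class would be about -31 kcal/mol in place of -23.1 kcal/mol.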